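Read the starting material as drawn: `N#C[C:8]1=[C:6](c2ccc(F)cc2)[C@H:4]2O[C@@H:5]1[CH:1]=[CH:7]2`. It is a six-membered carbon ring bridged across by one oxygen. C4 and C5 are the bridgehead carbons, each with one hydrogen, and both are bonded to that oxygen. Two carbon bridges run between them. One is C6 and C8, joined by a double bond: C8 carries the cyano group and sits on C5, while C6 carries the fluorophenyl ring and sits on C4. The other is C1 and C7, also joined by a double bond, with only hydrogens on it: C1 sits on C5 and C7 sits on C4.

Each bridge can come off as a two-carbon unit, and that gives the fork. One route is `N#C[C:8]1=[C:6](c2ccc(F)cc2)[C@H:4]2O[C@@H:5]1[CH:1]=[CH:7]2>>N#C[c:8]1[c:6](-c2ccc(F)cc2)[cH:4]o[cH:5]1.[CH:7]#[CH:1]`. Here C4-C7 and C5-C1 break, C1 and C7 leave as acetylene, and the remaining oxygen ring is a furan with the cyano and fluorophenyl groups on neighbouring carbons. The other route is `N#C[C:8]1=[C:6](c2ccc(F)cc2)[C@@H:4]2O[C@H:5]1[CH:1]=[CH:7]2>>N#C[C:8]#[C:6]c1ccc(F)cc1.o1[cH:4][cH:7][cH:1][cH:5]1`. Here C4-C6 and C5-C8 break, C6 and C8 leave as an alkyne with the cyano group at one end and the fluorophenyl ring at the other, and the remaining ring is plain furan. The same bridgeheads and the same oxygen serve both routes. The starting materials drawn for the two routes are mirror images, but either enantiomer can take either route. How high does each barrier stand?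

The forecaster reasoned that the character of the departing alkyne would settle the choice. The forecaster argued that the cyano group on C8 would act as a strong acceptor and that the fluorophenyl group on C6 would extend the conjugation. Such a departing unit should be stabilised both at the transition state and in the product. Acetylene should be a poor partner for furan and a high-energy product, with no acceptors on C1 or C7 to assist the electrons. The forecaster expected that the route breaking C4-C6 and C5-C8 would have the clearly lower barrier, and it guessed a size for the margin.

What follows is electronic energy at ωB97M-V/def2-TZVP on geometries from B3LYP-D3(BJ)/def2-SVP in the gas phase wherever nothing else is named, with each barrier counted from the reactant at its lowest located minimum. The blind forecast that the loss of more substituted bridge path would have the lower barrier holds: the barrier in electronic energy above the reactant at its lowest located minimum at ωB97M-V/def2-TZVP//B3LYP-D3(BJ)/def2-SVP in the gas phase on the loss of more substituted bridge path, 40.0 kcal/mol, is lower than that on the loss of less substituted bridge path, 43.6 kcal/mol. The size of the gap: the blind forecast of 6.0 kcal/mol for the gap by which the loss of more substituted bridge path would lie below the other, both barriers taken in electronic energy above the reactant at its lowest located minimum at ωB97M-V/def2-TZVP//B3LYP-D3(BJ)/def2-SVP in the gas phase, came out 2.4 kcal/mol too large.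

To see what sits at the top of each climb, go to the transition states. The bond orders are of Wiberg's kind, in the IAO basis and the charges are IAO charges, at B3LYP-D3(BJ)/def2-SVP. With the bare bridge leaving, the calculation has C4-C7 at 2.19 Å and C5-C1 at 2.14 Å at the transition state of the loss of less substituted bridge path. At the transition state of the loss of less substituted bridge path, C4-C7 and C5-C1 are about equally far along. With the substituted bridge leaving, C4-C6 at the transition state of the loss of more substituted bridge path, 2.07 Å, is shorter than C5-C8, 2.25 Å. As for where each route stands along its path, the transition state is late in both paths.

Now the two routes side by side. The loss of more substituted bridge path is favoured over the loss of less substituted bridge path, of the paths computed, and the barrier in electronic energy above the reactant at its lowest located minimum at ωB97M-V/def2-TZVP//B3LYP-D3(BJ)/def2-SVP in the gas phase of the loss of less substituted bridge path lies 3.6 kcal/mol above that of the loss of more substituted bridge path. The two product sides can be set beside each other as well: the reaction energy in electronic energy between the separate, relaxed molecules of the two sides at ωB97M-V/def2-TZVP//B3LYP-D3(BJ)/def2-SVP in the gas phase on the loss of less substituted bridge path, 19.6 kcal/mol, is higher than that on the loss of more substituted bridge path, 17.7 kcal/mol.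

Then the charges, beginning with the bridgeheads that both routes share. The two paths are about the same in the charge on C4 and the charge on C5, all at the transition state. The departing carbons are the place to look next. On the bare bridge the calculation has -0.21 e on C1 at the transition state of the loss of less substituted bridge path and -0.21 e on C7. On the substituted bridge it has -0.13 e on C8 at the transition state of the loss of more substituted bridge path and -0.01 e on C6.

A final check comes from the method used for the geometries, where the barrier in electronic energy above the reactant at its lowest located minimum at B3LYP-D3(BJ)/def2-SVP in the gas phase on the loss of more substituted bridge path, 33.2 kcal/mol, is lower than that on the loss of less substituted bridge path, 40.1 kcal/mol.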